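Bonds to make and bonds to break: you start there, and you read them off the reaction as drawn, `C1CCN([CH2:2]/[CH:5]=[CH:3]\[CH:8]=[CH2:7])C1>>C1CCN(/[CH:2]=[CH:5]\[CH:3]=[CH:8]/[CH3:7])C1`. As drawn, from left to right, this step is a [1,5]-sigmatropic hydrogen shift. Which bond is made? H2-C7 forms. Which bond is broken? H2-C2 breaks. Hydrogen H2 leaves one end of a chain of five carbons, C2, C5, C3, C8, C7, and arrives at the other end. What is the reactant? Start at the nitrogen, which belongs to a saturated five-membered ring of four carbons and that nitrogen. The nitrogen bears two ring carbons and, as its third substituent, C2. C2 is a methylene carbon holding H2 and one further hydrogen, and it carries no double bond in the reactant. From C2 the chain runs to C5, and a double bond joins C5 to C3, with C2 and C8 cis across it. C3 is tied by a single bond to C8, and a second double bond joins C8 to C7, a terminal methylene end carrying two hydrogens. What happens between those carbons? C2-C5 rises to a double bond. C5-C3 drops to a single bond. C3-C8 rises to a double bond. C8-C7 drops to a single bond. What is new in the product? C7 is now a methyl group at the end of the chain, and C2 bears the nitrogen, one hydrogen and a double bond to C5. The two double bonds of the product, from C2 to C5 and from C3 to C8, are both drawn cis. Both barriers are electronic energies in the gas phase, counted from the reactant at its lowest located minimum, on geometries from B3LYP-D3(BJ)/def2-SVP. -3.4 kcal/mol: by so much this step's barrier moves from B3LYP/def2-SVP, 35.0 kcal/mol, to B3LYP-D3(BJ)/def2-SVP, 31.6 kcal/mol. That move has a median of -1.2 kcal/mol in its class (502 steps computed alike) and runs from -2.9 kcal/mol to +0.6 kcal/mol in eight of ten: this step lies under the lower end of that span. What to allow for on a next step of this class computed alike: 1.8 kcal/mol around the barrier at B3LYP/def2-SVP with the class's median added, as in eight of ten or more of these steps. This step's own sum, 33.8 kcal/mol, misses its barrier at B3LYP-D3(BJ)/def2-SVP by 2.2 kcal/mol: more than the allowance.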